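`c1cncc([Se:3]c2cccnc2)c1.C[C:5](=[O:2])[O:6][OH:7]`

I read the drawing before any number. Two pyridine rings sit on the selenium atom Se3 of the selenide, and Se3 carries no other group. In each ring, one carbon separates the ring nitrogen from the ring atom bonded to Se3. Neither ring nitrogen takes part in the drawn change: both rings come through unchanged. On the peracid, C5 carries a methyl group and the carbonyl oxygen O2, and it is joined through O6 to O7, the outer oxygen of the peroxide link, which carries the hydrogen H7. So O2 and O7 are linked through C5 and O6.

The whole step as drawn runs `c1cncc([Se:3]c2cccnc2)c1.C[C:5](=[O:2])[O:6][OH:7]>>c1cncc([Se:3](c2cccnc2)=[O:7])c1.C[C:5]([OH:2])=[O:6]`. The step drawn here, read from left to right, is an oxidation of a selenide to the selenoxide by a peracid.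

Reading the two sides against each other, Se3-O7 forms and O7-O6 breaks, so O7 leaves the peracid and ends up on selenium. H7 has to move as well: O7-H7 breaks and H7-O2 forms. On the acid side, C5-O2 drops to a single bond and O6-C5 rises to a double bond. What I want from the calculation is the height of the climb and the sequence of these bonds. Read every energy as electronic energy at B3LYP-D3(BJ)/def2-SVP in the gas phase unless the sentence names something else, and every barrier as measured from the complex of the two partners. Also, bond orders are Wiberg bond orders in the IAO basis.

The atoms to watch are Se3, O7, O6 and H7. In the calculation, 4% of the way along the stretch of the path in which the bonds change the electronic energy at B3LYP-D3(BJ)/def2-SVP in the gas phase lies 10.3 kcal/mol above the complex of the two partners; Se3-O7 measures 2.63 Å (bond order 0.09), H7-O2 measures 1.78 Å (0.09), O7-H7 measures 0.99 Å (0.75), O7-O6 measures 1.47 Å (0.89).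

Where does the transition state lie? The transition state lies at 41% of the stretch of the path in which the bonds change. How high is it? The climb comes out as a 15.4 kcal/mol barrier at B3LYP-D3(BJ)/def2-SVP in the gas phase, in electronic energy, above the complex of the two partners, next to a 23.9 kcal/mol barrier at ωB97M-V/def2-TZVP//B3LYP-D3(BJ)/def2-SVP in the gas phase, in electronic energy, above the complex of the two partners. Does that count as early or late? Early or late is judged here by the bond orders: on average the four forming and breaking bonds have come 25% of their way at the transition state (early under 40%, late over 60%), which makes it early; the place on the way, in per cent of the stretch, is a second measure.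

Do the bonds change together or one after the other? Along the path Se3-O7 changes before O7-H7, along the path O7-O6 changes before O7-H7, and along the path H7-O2 and O7-H7 change together. How does O7-H7 stand against Se3-O7 and O7-O6 at the transition state? Se3-O7 is further along than O7-H7 at the transition state, and at the transition state, O7-H7 is less advanced than O7-O6. Along the path the bonds change in one stage. At what point along the stretch does each bond pass its midpoint? Se3-O7 has made half of its change by 54% of the stretch of the path in which the bonds change, and O7-O6 has made half of its change by 46% of that stretch. And the two bonds to H7? O7-H7 has made half of its change by 89% of that stretch, and H7-O2 has made half of its change by 89% of that stretch.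

Now look at O7-O6 and at the two bonds to H7. Then, in the calculation, 76% of the way along the stretch of the path in which the bonds change the electronic energy at B3LYP-D3(BJ)/def2-SVP in the gas phase lies 9.2 kcal/mol above the complex of the two partners; Se3-O7 measures 1.94 Å (bond order 0.79), H7-O2 measures 1.55 Å (0.23), O7-H7 measures 1.07 Å (0.63), O7-O6 measures 2.15 Å (0.19). The point at 76% of that stretch is not the path's end: its energy stands 40.2 kcal/mol above the minimum at the product end of the path. The path as a whole has a reaction energy of -31.0 kcal/mol at B3LYP-D3(BJ)/def2-SVP in the gas phase, in electronic energy, between the minima at the two ends of the path.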